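`O/[CH:1]=[CH:9]/O.C[C:2](N)=[O:4]`

Student: I keep seeing a barrier quoted for this cycloaddition, but how far does the number depend on the level it is quoted at?

Tutor: Start with the ring of four reacting atoms at the saddle point: C1, C2, O4 and C9. Two of them come from the alkene `O/[CH:1]=[CH:9]/O`, where C1 and C9 each carry a hydroxyl group. The two others come from the amide `C[C:2](N)=[O:4]`, where C2 bears a methyl and an amino group and is doubly bonded to O4. Reading the product `C[C@@:2]1(N)[O:4][C@H:9](O)[C@H:1]1O` tells us what has to happen. C2-C1 forms and O4-C9 forms. C9-C1 drops to a single bond, and C2-O4 drops to a single bond as well. What is left is a saturated ring with one oxygen atom in it.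

The saddle point and the minima on both sides of it were optimised at B3LYP-D3(BJ)/def2-SVP in the gas phase; the other levels are single points on those structures. Before any number, the convention: energies are given in electronic energy at B3LYP-D3(BJ)/def2-SVP in the gas phase, unless something else is named, and a barrier is counted from the separated molecules.

Now your question splits into two. What does leaving the geometry's own level do to the barrier, and how high does the barrier then stand at each level?

The shifts come ahead of the barriers. In the calculation, going from B3LYP-D3(BJ)/def2-SVP to M06-2X/def2-TZVP//B3LYP-D3(BJ)/def2-SVP, in electronic energy in the gas phase, raises the barrier, counted from the separated molecules, by 3.9 kcal/mol. For the remaining level, going from B3LYP-D3(BJ)/def2-SVP to ωB97M-V/def2-TZVP//B3LYP-D3(BJ)/def2-SVP, in electronic energy in the gas phase, raises the barrier, counted from the separated molecules, by 2.5 kcal/mol.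

Then the barriers themselves, in the same order of levels: with the saddle point and the minima on both sides kept as optimised at B3LYP-D3(BJ)/def2-SVP, the barrier in electronic energy above the separated molecules in the gas phase comes to 51.2 kcal/mol at B3LYP-D3(BJ)/def2-SVP, 55.1 kcal/mol at M06-2X/def2-TZVP and 53.8 kcal/mol at ωB97M-V/def2-TZVP.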